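How high is the barrier when a hydrogen on cobalt passes to an alkene held on the same metal? The case at hand is a cobalt hydride whose alkene is a vinyl group on a dihydrothiophene ring, and the same ring bears a hydroxymethyl group and a thymine base: `[CoH:5]<-1(<-[C-:3]#[O+])(<-[CH:2](=[CH2:1]1)[C@]1(CO)S[C@@H](n2c([nH]c(c(c2)C)=O)=O)C=C1)(<-[P:6](c1ccccc1)(C)C)<-[C-]#[O+]>>[Co:5](<-[P:6](C)(c1ccccc1)C)(<-[C-:3]#[O+])([CH2:1][CH2:2][C@@]1(CO)C=C[C@H](n2c([nH]c(c(c2)C)=O)=O)S1)<-[C-]#[O+]`. In kind, the step is an insertion of an alkene into a cobalt-hydrogen bond that gives the linear alkyl. In the drawing, C2 is the vinyl carbon on the ring, C1 is the terminal methylene carbon, C3 is a carbonyl carbon and H5 is the hydrogen on cobalt. At the start Co5 bears dimethylphenylphosphine and two carbon monoxide ligands. In the drawn end, C1 is bonded to Co5, and C2 carries the former H5 and the ring. C2-H5 forms while Co5-H5 and Co5-C2 turn into an agostic contact. It is not drawn, but at the end H5 and C2 are still held by Co5, an agostic contact. The energies and structures were taken from OrbMol v2, a neural network potential; OrbMol v2 approximates ωB97M-V/def2-TZVPD, and a small network taught at that level on like steps corrected energies and geometries alike. The complex was taken as a singlet at all three points.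

The forecaster saw the structures, the type of step, the method and a remark on the start, and no number. The forecaster judged the start to be a saturated cobalt hydride, with the phosphine opposite H5 and the alkene placed where back-donation from the metal was best. It reasoned that the alkene had to give up much of that back-bonding on its way toward the hydride, and it judged that this turn and the hydrogen shift merged into one climb. It held that the phosphine weakened Co5-H5 somewhat and made the hydrogen more mobile, while the carbonyls kept the alkene electron-poor enough to accept it. It also expected the sugar-like ring at C2 to swing away from the carbonyls and add a little strain, and on these grounds it settled on a moderate barrier. For the saddle point it pictured a tight arrangement of cobalt, H5 and C2, akin to an agostic alkyl, with H5 still strongly held by the metal. For the end it expected an electron-short alkyl, relaxed by a hydrogen on C2 leaning back onto cobalt. It reasoned that the new carbon-hydrogen and metal-carbon bonds offset the lost hydride and alkene, and that unsaturation limited the gain to a slight exothermicity.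

The calculation answers the opening question. Gas-phase electronic energy is meant, counted from the starting minimum. The insertion crosses a barrier of 2.3 kcal/mol. One starting conformer underlies the barrier. For the barrier the guess was 14.0 kcal/mol, 11.7 kcal/mol too high. The second minimum faces a barrier that comes to 4.8 kcal/mol for the way back, and the step ends 2.5 kcal/mol below its start. For end minus start the guess came to -4.0 kcal/mol, 1.5 kcal/mol too low. In one direction, forward or back, the barrier lies near the method's error. Zero-point energy is not part of the electronic energies, while a hydrogen moves in this step.

The geometry begins at the metal. At the start P6 stands opposite H5 on Co5, and at the end it still stands opposite H5. The alkene starts turned across the bond from Co5 to H5 and must line up on the way. C2-H5 is 1.71 Å in the transition state and 1.21 Å in the second minimum. The guess for C2-H5 at the transition state, 1.62 Å, was 0.09 Å too short. The angle Co5-H5-C2 is 82° in the transition state. At the transition state Co5-H5 measures 1.49 Å; it is 1.46 Å in the first minimum and 1.65 Å in the second minimum. On Co5-H5 at the saddle the forecaster said 1.50 Å, which is 0.01 Å too long. Co5-C2 is 2.09 Å in the first minimum, 2.11 Å at the saddle point and 2.14 Å in the second minimum. C2-C1 passes from 1.39 Å in the first minimum to 1.40 Å in the transition state and to 1.48 Å in the second minimum. Co5-C1 goes from 2.07 Å at the saddle point to 1.97 Å in the second minimum. Among the remaining ligands, Co5-P6 goes from 2.22 Å through 2.17 Å at the transition state to 2.13 Å, and Co5-C3 goes from 1.77 Å through 1.78 Å at the saddle point to 1.82 Å. One arrangement of the ligands was computed. No other reactive group of the molecule was tried. The calculation did not choose which carbon ends on cobalt; the drawing set it.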